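`[BH3-:8][NH3+:7].N#CC/[N:1]=[CH:4]/c1ccccc1>>[BH2:8][NH2:7].N#CC[NH:1][CH2:4]c1ccccc1`

`[BH3-:8][NH3+:7].c1ccc(/[CH:4]=[N:1]/c2ncco2)cc1>>[BH2:8][NH2:7].c1ccc([CH2:4][NH:1]c2ncco2)cc1`

As drawn, from left to right, either reaction is a transfer of two hydrogens from an amine borane to an imine.

The cyanomethyl member and the oxazol-2-yl member differ at one spot, the group on N1. In the cyanomethyl member, N1 carries a methylene carbon, and that carbon carries the cyano group. In the oxazol-2-yl member, N1 is bonded directly to a carbon of a five-membered ring, the carbon between the ring's oxygen and its nitrogen. N1 is itself a reacting atom: it takes on a new hydrogen, so the changed group stands on an atom that gains a bond. At the other end of the imine double bond, C4 carries a phenyl ring and one hydrogen. The hydrogen source in both members is the amine borane, with three hydrogens on boron B8 and three on nitrogen N7, drawn with a negative charge on B8 and a positive charge on N7. H7-N7 breaks and B8-H8 breaks. H7-N1 forms and H8-C4 forms, and C4-N1 drops to a single bond. Each member gives two products. One is common to both: B8 and N7 with two hydrogens each, uncharged as drawn. The other is an amine in which C4 is a methylene carbon between the phenyl ring and N1, and N1 carries the former H7 and its original group.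

For either member a barrier is the height above the separated molecules; the barriers are told at B3LYP-D3(BJ)/def2-SVP, in the gas phase, all of them; each structure is optimised at B3LYP-D3(BJ)/def2-SVP, and the harmonic frequencies are computed on it at the same level; a gap is called only where it is larger than 1.0 kcal/mol; the free energies are for 298.15 K, each molecule taken as an ideal gas at 1 atm; at the saddle point the two molecules move as one: of two molecules' translation and rotation only one molecule's is left, and the free energy counts that loss where the electronic energy does not.

The barriers in electronic energy are 4.4 kcal/mol for the cyanomethyl member and 3.3 kcal/mol for the oxazol-2-yl member; the oxazol-2-yl member's is the lower by 1.1 kcal/mol.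

In free energy the barrier is 14.7 kcal/mol for the cyanomethyl member and 13.6 kcal/mol for the oxazol-2-yl member; the oxazol-2-yl member's is the lower by 1.1 kcal/mol.

The cyanomethyl member's barrier moves by +10.3 kcal/mol from electronic energy to free energy, the oxazol-2-yl member's by +10.3 kcal/mol: taken as the oxazol-2-yl member's barrier less the cyanomethyl member's, the gap is -1.1 kcal/mol before the change and after, no move to the tenth.

Taking the counted pairs of the class together, 77 pairs of 79 reactions, the same change of the kind of energy moves a barrier by 10.5 kcal/mol in the median and a pair's gap by 0.6 kcal/mol, sizes without sign; eight of ten gaps move by 1.1 kcal/mol or less; of the 45 pairs whose gap is called in electronic energy, the order is kept in free energy by 33, turned round by none and too close to call for 12; this pair is one of those counted.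

If a further pair of this class is in question, the gap in free energy is usually found within 1.1 kcal/mol of the gap in electronic energy; a single barrier is another matter: its median move, 10.5 kcal/mol, is at least twice the gap's, 0.6 kcal/mol; what is counted is how the change of the kind of energy carries through a pair, not the error of the harmonic treatment.

The gap of this pair moves by 0.0 kcal/mol, which lies within the 1.1 kcal/mol of eight in ten; the order of the two holds, with the oxazol-2-yl member the lower in electronic energy as in free energy.

How often such an estimate holds was counted on some computed cases of the class; for further cases it may hold less often.

On the same geometries the more reliable ωB97M-V/def2-TZVP gives electronic barriers of 11.4 kcal/mol for the cyanomethyl member and 8.6 kcal/mol for the oxazol-2-yl member.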